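`F[C:6]1=[CH:7][CH:5]=[CH:8][C@H:1]1[SiH3:4]>>F[C@:6]1([SiH3:4])[CH:7]=[CH:5][CH:8]=[CH:1]1`

`O=C[C:6]1=[CH:7][CH:5]=[CH:8][C@H:1]1[SiH3:4]>>O=C[C@:6]1([SiH3:4])[CH:7]=[CH:5][CH:8]=[CH:1]1`

The two reactions drawn here belong to one class: read from left to right, each is a [1,5]-sigmatropic shift of a silyl group around a cyclopentadiene ring.

Both reactions keep the same five-membered carbon ring, the same migrating silyl group and the same reacting atoms. Each starting molecule has ring double bonds at C6-C7 and C5-C8, and C1 is the saturated ring carbon that carries Si4 and one hydrogen. The fluoro member and the formyl member share one change of bonds: Si4-C6 forms and Si4-C1 breaks. Around the ring, C6-C7 drops to a single bond and C5-C8 drops to a single bond, while C1-C8 rises to a double bond and C7-C5 rises to a double bond. The one group that changes sits on C6: a fluorine atom in the fluoro member, a formyl group in the formyl member. C6 is the atom that gains the silicon, and it is bonded directly to C1, the atom that loses it. Each product is a cyclopentadiene in which C6 carries the silyl group beside that fluorine or formyl group, and C1 keeps one hydrogen.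

Both kinds of energy are asked on one set of geometries, optimised at B3LYP-D3(BJ)/def2-SVP, with the harmonic frequencies from there; the level and the medium stay the same throughout: B3LYP-D3(BJ)/def2-SVP, in the gas phase; gaps of 1.0 kcal/mol or less are left uncalled; both members' barriers are counted from the reactant at its lowest located minimum; for the free energies every molecule counts as an ideal gas at 1 atm and 298.15 K. In electronic energy one finds a barrier of 19.8 kcal/mol for the fluoro member and of 17.4 kcal/mol for the formyl member: the two lie 2.4 kcal/mol apart, and the formyl member has the lower barrier. The fluoro member comes to a barrier of 20.1 kcal/mol in free energy, the formyl member to one of 17.8 kcal/mol: the two lie 2.3 kcal/mol apart, and the formyl member has the lower barrier. Going from electronic energy to free energy, the barrier of the fluoro member moves by +0.3 kcal/mol, that of the formyl member by +0.4 kcal/mol: the gap (the formyl member's barrier less the fluoro member's) goes from -2.4 kcal/mol to -2.3 kcal/mol and so moves by 0.1 kcal/mol. Among 132 counted pairs that 107 reactions of the class form, a barrier's move has a median size of 0.5 kcal/mol, a gap's move one of 0.3 kcal/mol, and eight of ten gaps move by no more than 0.6 kcal/mol; where the gap is called in electronic energy, in 98 pairs, the order holds in free energy in 93, turns in none and is too close to call in 5; the count holds this pair too. When a further pair of the class is taken up, carry the gap over from electronic energy to free energy unchanged and allow 0.6 kcal/mol, which covers eight cases of ten; a single barrier moves further, though by less than twice as much: 0.5 kcal/mol in the median against 0.3 kcal/mol; these numbers leave aside how near the harmonic treatment comes to the truth. Worked on this pair: a move of 0.1 kcal/mol, within the 0.6 kcal/mol that eight of ten keep; the formyl member has the lower barrier in electronic energy and in free energy alike: the order holds.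

How often such an estimate holds was counted on some computed cases of the class; for further cases it may hold less often.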